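At the reactant end of the path stand two separate molecules, and the reaction as drawn runs `C/[N+:1]([O-:9])=[CH:6]/c1cccc(Cl)c1.OC[C:8]#[CH:2]>>C[N:1]1[O:9][C:8](CO)=[CH:2][C@H:6]1c1cccc(Cl)c1`. As drawn, from left to right, this step is a 1,3-dipolar cycloaddition of a nitrone to an alkyne.

In `C/[N+:1]([O-:9])=[CH:6]/c1cccc(Cl)c1`, N1 carries a methyl group and the formal positive charge, O9 carries the formal negative charge, and N1 is joined to C6 by a double bond. C6 bears one hydrogen and a benzene ring with a chlorine atom in the meta position. In `OC[C:8]#[CH:2]`, C8 and C2 are joined by a triple bond; C2 is the terminal carbon with its hydrogen, and C8 bears the hydroxymethyl group. Two bonds form in this step, C6-C2 and O9-C8. Each new bond ends at a carbon of the former triple bond. In `C[N:1]1[O:9][C:8](CO)=[CH:2][C@H:6]1c1cccc(Cl)c1` they close a ring of five atoms: N1, O9, C8, C2 and C6. C6-N1 drops to a single bond, and C2-C8 is drawn double there. The formal charges on N1 and O9 are gone from the drawing.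

Heights, and the place of the transition state on the path, lie beyond what the drawing can give, and for these the discussion turns to the calculation. The setting, unless another is named: electronic energy, B3LYP-D3(BJ)/def2-SVP, the gas phase, with a barrier measured from the complex of the two partners. The charges are IAO charges and the bond orders are of Wiberg's kind, in the IAO basis.

The atoms to watch on the way to the saddle point are C6 with C2, the pair of the carbon-carbon bond, and O9 with C8, the pair of the carbon-oxygen bond. Once 24% of the stretch of the path in which the bonds change lies behind, the electronic energy at B3LYP-D3(BJ)/def2-SVP in the gas phase has come to 18.7 kcal/mol above the complex of the two partners; C6-C2 measures 2.28 Å (bond order 0.20), O9-C8 measures 2.32 Å (0.16).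

Where does the transition state lie? The transition state comes at 39% of the stretch of the path in which the bonds change. How high does it stand? The calculation gives a 21.6 kcal/mol barrier at B3LYP-D3(BJ)/def2-SVP in the gas phase, in electronic energy, above the complex of the two partners, and beside it stands a 22.5 kcal/mol barrier at ωB97M-V/def2-TZVP//B3LYP-D3(BJ)/def2-SVP in the gas phase, in electronic energy, above the complex of the two partners. How far have the forming bonds come at that saddle point? At the transition state the two forming bonds stand, on average, at 34% of their change in bond order; under 40% counts as early and over 60% as late, so it is early; the per cent of the stretch measures something else, the place on the way. Along the path the bonds change in one stage.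

Returning to C6-C2 and O9-C8, once 96% of the stretch of the path in which the bonds change lies behind, the electronic energy at B3LYP-D3(BJ)/def2-SVP in the gas phase has come to 20.2 kcal/mol below the complex of the two partners; C6-C2 measures 1.55 Å (bond order 0.95), O9-C8 measures 1.48 Å (0.93). At 96% of that stretch the path is not yet at its end: the energy there lies 9.9 kcal/mol above the minimum at the product end of the path. For the whole step the calculation finds a -30.1 kcal/mol reaction energy at B3LYP-D3(BJ)/def2-SVP in the gas phase, in electronic energy, between the minima at the two ends of the path.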